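`C[S@:3](=O)[O:1][CH2:7][C:9](F)=[CH2:6]`

The reacting atoms form a ring of five atoms, S3, O1, C7, C9 and C6, in the reaction `C[S@:3](=O)[O:1][CH2:7][C:9](F)=[CH2:6]>>C[S@@:3](=O)([CH2:6][C:9](F)=[CH2:7])=[O:1]`. Sulfur starts out bound to O1 and ends up bound to C6 at the other end of the allyl chain. The new bond C6-S3 forms and C7-O1 breaks. Around the ring, C6-C9 drops to a single bond, C9-C7 rises to a double bond, and O1-S3 rises to a double bond. As drawn, from left to right, this step is a [2,3] rearrangement of an allyl sulfinate to an allyl sulfone.

What has to be known before anyone quotes its barrier? Which kind of energy is meant? From which starting point does the count run? Unless the sentence names something else, read every energy as electronic energy at ωB97M-V/def2-TZVP on geometries from B3LYP-D3(BJ)/def2-SVP in the gas phase and every barrier as measured from the reactant at its lowest located minimum.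

Take the bare electronic energy of the saddle point first: the calculation finds a barrier of 38.9 kcal/mol in electronic energy above the reactant at its lowest located minimum at ωB97M-V/def2-TZVP//B3LYP-D3(BJ)/def2-SVP in the gas phase. What happens to that figure once zero-point energy enters? The count becomes a barrier of 37.5 kcal/mol in electronic energy with zero-point energy above the reactant at its lowest located minimum at ωB97M-V/def2-TZVP//B3LYP-D3(BJ)/def2-SVP in the gas phase.

The enthalpy of activation is the difference in enthalpy between the saddle point and the reactant, which adds thermal motion to the zero-point correction. For this step, the computed value is a barrier of 37.2 kcal/mol in enthalpy above the reactant at its lowest located minimum at ωB97M-V/def2-TZVP//B3LYP-D3(BJ)/def2-SVP in the gas phase.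

And the free energy, the quantity many readers mean by the word barrier? Here the calculation has a barrier of 38.3 kcal/mol in free energy (harmonic, 1 atm) above the reactant at its lowest located minimum at ωB97M-V/def2-TZVP//B3LYP-D3(BJ)/def2-SVP in the gas phase. A check on the size of that shift is worthwhile: at B3LYP-D3(BJ)/def2-SVP in the gas phase, free energy (harmonic, 1 atm) in place of electronic energy moves the barrier, counted from the reactant at its lowest located minimum, by 0.6 kcal/mol: the two values count as about the same.

The low modes need their own question, since their treatment is a choice. With that treatment, the step shows a barrier of 37.9 kcal/mol in free energy (low modes after Grimme, 1 atm) above the reactant at its lowest located minimum at ωB97M-V/def2-TZVP//B3LYP-D3(BJ)/def2-SVP in the gas phase.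

Does the standard state matter for a step with one molecule on each side? The harmonic treatment now gives a barrier of 38.3 kcal/mol in free energy (harmonic, 1 M) above the reactant at its lowest located minimum at ωB97M-V/def2-TZVP//B3LYP-D3(BJ)/def2-SVP in the gas phase. The treatment of the low modes gives a barrier of 37.9 kcal/mol in free energy (low modes after Grimme, 1 M) above the reactant at its lowest located minimum at ωB97M-V/def2-TZVP//B3LYP-D3(BJ)/def2-SVP in the gas phase.

One question remains on the count itself: where does it begin? The end of the path is a starting point of its own, and from there the calculation reports a barrier of 39.2 kcal/mol in electronic energy above the minimum at the reactant end of the path at ωB97M-V/def2-TZVP//B3LYP-D3(BJ)/def2-SVP in the gas phase.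

Where does the step lead? The path shows a -11.6 kcal/mol reaction energy in electronic energy between the minima at the two ends of the path at ωB97M-V/def2-TZVP//B3LYP-D3(BJ)/def2-SVP in the gas phase. The calculation also has a 2.8 kcal/mol reaction energy in electronic energy between the minima at the two ends of the path at B3LYP-D3(BJ)/def2-SVP in the gas phase.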